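`CS/[CH:5]=[CH:1]/[CH:9]=[CH2:2].C/[CH:6]=[CH:8]/C#N`

A methylthio group sits on C5, one terminus of the diene `[CH2:2]=[CH:9]/[CH:1]=[CH:5]/SC`. The other terminus, C2, is a methylene end, and C1 and C9 lie between the two. The alkene `C/[CH:6]=[CH:8]/C#N` carries a methyl group on C6 and a cyano group on C8. Two bonds form between the termini of the diene and the two alkene carbons, and a six-membered ring results. The fork lies in which carbon meets which. On the meta paths C2-C8 and C5-C6 form, as in `CS/[CH:5]=[CH:1]/[CH:9]=[CH2:2].C/[CH:6]=[CH:8]/C#N>>CS[C@H:5]1[CH:1]=[CH:9][CH2:2][C@@H:8](C#N)[C@@H:6]1C`. On the ortho paths C2-C6 and C5-C8 form, as in `CS/[CH:5]=[CH:1]/[CH:9]=[CH2:2].C/[CH:6]=[CH:8]/C#N>>CS[C@H:5]1[CH:1]=[CH:9][CH2:2][C@@H:6](C)[C@@H:8]1C#N`. In all four paths C9-C1 rises to a double bond, while C2-C9, C1-C5 and the alkene bond drop to single bonds. Each connectivity goes by two names, endo and exo, and the reacting atoms form a ring of six atoms at every transition state. The endo meta path leads to `CS[C@H]1C=CC[C@@H](C#N)[C@@H]1C`, the exo meta path to `CS[C@H]1C=CC[C@H](C#N)[C@H]1C`, the exo ortho path to `CS[C@H]1C=CC[C@@H](C)[C@@H]1C#N` and the endo ortho path to `CS[C@@H]1C=CC[C@@H](C)[C@@H]1C#N`.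

The forecaster reasoned that the sulfur group would push density into the diene and place the largest occupied frontier coefficient on C2. It reasoned that the cyano group would place the largest empty frontier coefficient on C6 and, mistakenly, that the group would leave C8 as the electron-poor centre for C5 to meet; the electron-poor end of this alkene is in fact C6. The forecaster expected the ortho pairing to match both orbitals and charges. The meta pairing should mismatch both and come with a higher barrier. The forecaster thought that an endo cyano group could interact with C1 and C9 and that the exo shape would lose this contact. The forecaster expected that the endo path would have the lower barrier in each pair. The forecaster judged that the barriers would rise from endo ortho through exo ortho and endo meta to exo meta.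

The level is ωB97M-V/def2-TZVP//B3LYP-D3(BJ)/def2-SVP in the gas phase and the energies are given in electronic energy, unless something else is named; a barrier is counted from the separated molecules. On the sequence of the four barriers, the blind forecast that the barriers would rise in the order the endo ortho path, the exo ortho path, the endo meta path and the exo meta path holds as far as the calculation tells them apart: in rising order of the barrier in electronic energy above the separated molecules at ωB97M-V/def2-TZVP//B3LYP-D3(BJ)/def2-SVP in the gas phase: the exo ortho path, 17.8 kcal/mol, and the endo ortho path, 18.3 kcal/mol, about the same; the exo meta path, 19.9 kcal/mol, and the endo meta path, 20.7 kcal/mol, about the same.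

Within the ortho pair, the barrier in electronic energy above the separated molecules at ωB97M-V/def2-TZVP//B3LYP-D3(BJ)/def2-SVP in the gas phase of the exo ortho path and that of the endo ortho path lie 0.5 kcal/mol apart, which counts as about the same, and the exo ortho path and the endo ortho path lie too close to name a winner. Across the fork, the barrier in electronic energy above the separated molecules at ωB97M-V/def2-TZVP//B3LYP-D3(BJ)/def2-SVP in the gas phase of the exo ortho path lies 2.1 kcal/mol below that of the exo meta path. The series spans a range of 2.9 kcal/mol between the lowest and the highest value of the barrier in electronic energy above the separated molecules at ωB97M-V/def2-TZVP//B3LYP-D3(BJ)/def2-SVP in the gas phase in the series.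

The transition states come next. Bond orders are Wiberg bond orders in the IAO basis and charges are IAO charges, at B3LYP-D3(BJ)/def2-SVP. The transition state is early in all four paths. For the ortho connectivity, on average the two forming bonds stand at 37% of their change in bond order at the transition state of the exo ortho path, and on average the two forming bonds stand at 37% of their change in bond order at the transition state of the endo ortho path. For the meta connectivity, on average the two forming bonds stand at 38% of their change in bond order at the transition state of the exo meta path, and on average the two forming bonds stand at 38% of their change in bond order at the transition state of the endo meta path.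

How do the two forming bonds compare within each structure? On the ortho side, at the transition state of the exo ortho path, C2-C6 is further along than C5-C8, and at the transition state of the endo ortho path, C5-C8 is less advanced than C2-C6. On the meta side, C5-C6 and C2-C8 are about equally far along at the transition state of the exo meta path, and C2-C8 and C5-C6 are about equally far along at the transition state of the endo meta path. One scale covers all four paths: in rising order of the synchronicity at the transition state: the exo ortho path, 0.63, and the endo ortho path, 0.67, about the same; the exo meta path, 0.96, and the endo meta path, 0.97, about the same.

The product side remains. The endo meta path has a reaction energy of -42.9 kcal/mol in electronic energy between the separate, relaxed molecules of the two sides at ωB97M-V/def2-TZVP//B3LYP-D3(BJ)/def2-SVP in the gas phase on the endo meta path. The exo meta path has a reaction energy of -42.6 kcal/mol in electronic energy between the separate, relaxed molecules of the two sides at ωB97M-V/def2-TZVP//B3LYP-D3(BJ)/def2-SVP in the gas phase on the exo meta path. The exo ortho path has a reaction energy of -43.6 kcal/mol in electronic energy between the separate, relaxed molecules of the two sides at ωB97M-V/def2-TZVP//B3LYP-D3(BJ)/def2-SVP in the gas phase on the exo ortho path. The endo ortho path has a reaction energy of -44.3 kcal/mol in electronic energy between the separate, relaxed molecules of the two sides at ωB97M-V/def2-TZVP//B3LYP-D3(BJ)/def2-SVP in the gas phase on the endo ortho path.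

A second set of barriers comes from the method used for the geometries. The meta pair shows a barrier of 14.6 kcal/mol in electronic energy above the separated molecules at B3LYP-D3(BJ)/def2-SVP in the gas phase on the endo meta path and a barrier of 13.8 kcal/mol in electronic energy above the separated molecules at B3LYP-D3(BJ)/def2-SVP in the gas phase on the exo meta path. The ortho pair shows a barrier of 10.3 kcal/mol in electronic energy above the separated molecules at B3LYP-D3(BJ)/def2-SVP in the gas phase on the exo ortho path and a barrier of 11.1 kcal/mol in electronic energy above the separated molecules at B3LYP-D3(BJ)/def2-SVP in the gas phase on the endo ortho path.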